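In the sulfide `C[S:3]CCC(C)C`, S3 is a divalent sulfur with two carbon neighbours: a methyl group on one side and an isopentyl chain on the other, whose branch point is separated from S3 by two methylene groups. S3 bears neither hydrogen nor oxygen. In the peracid `C[C:8](=[O:4])[O:9][OH:1]`, a methyl group stands on the carbonyl carbon C8, which also carries the doubly bonded O4 and the singly bonded O9. O9 is joined to O1, and O1 bears H1, the hydroxyl hydrogen of the peroxy end. The step as drawn is `CC(C)CC[S:3]C.C[C:8](=[O:4])[O:9][OH:1]>>CC(C)CC[S@@:3](C)=[O:1].C[C:8]([OH:4])=[O:9]`. As drawn, from left to right, this step is an oxidation of a sulfide or thiophene at sulfur by a peracid.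

The oxygen that becomes attached to sulfur is O1, the outer oxygen of the peroxy link. The S3-O1 bond forms and O1-O9 breaks, so O1 passes from the peracid to S3. O1-H1 breaks as well, and H1 is taken up by the former carbonyl oxygen, where the new bond H1-O4 forms. On the carbon side, O9-C8 rises to a double bond and C8-O4 drops to a single bond. The methyl group on C8, the methyl group on S3 and the isopentyl chain keep all their bonds as drawn. The products are acetic acid `CC(=O)O` and the sulfoxide `CC(C)CC[S@@:3](C)=[O:1]`, in which S3 now bears O1 beside its two carbon groups and is drawn with a defined configuration.

Both barriers are electronic energies in the gas phase, counted from the separated molecules, on geometries from B3LYP-D3(BJ)/def2-SVP. From B3LYP-D3(BJ)/def2-SVP to B3LYP-D3(BJ)/def2-TZVP this step's barrier goes from 4.2 kcal/mol to 4.8 kcal/mol: by +0.6 kcal/mol. Over 68 steps of the class, computed alike, that change has a median of +0.6 kcal/mol; its middle eight tenths run from -0.5 kcal/mol to +2.1 kcal/mol: this step lies inside that span. A next step of this class computed alike: its barrier at B3LYP-D3(BJ)/def2-SVP plus the class's median, give or take 1.5 kcal/mol, is what to expect at B3LYP-D3(BJ)/def2-TZVP: it held in eight of ten or more of these steps. On this step itself 4.2 kcal/mol with the median added gives 4.8 kcal/mol, 0.0 kcal/mol from the 4.8 kcal/mol at B3LYP-D3(BJ)/def2-TZVP: within that allowance; without the median added the miss is 0.6 kcal/mol; this step is itself among the 68 steps counted.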